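The question is which bonds change in `Clc1ccc([C:2]#[N+:9][S-:4])cc1.CS[C:6]#[CH:1]>>CS[c:6]1[c:2](-c2ccc(Cl)cc2)[n:9][s:4][cH:1]1`, what barrier this step has in two kinds of calculation on one set of geometries, and where it stands among its class.

Two bonds have to be made, C2-C6 and S4-C1, and none has to be broken outright; C2-N9 and C6-C1, triple bonds as drawn, stand as ring bonds in the product. As drawn, from left to right, this step is a 1,3-dipolar cycloaddition of a nitrile sulfide to an alkyne.

The nitrile sulfide is a three-atom chain attached to an aryl ring: C2 is joined to N9 by a triple bond, N9 carries the formal positive charge, and S4, singly bonded to N9, carries the formal negative charge. Beyond the chain, C2 bears a para-chlorophenyl group. The molecule is neutral overall. The alkyne is a terminal one: C1 carries a hydrogen, and C6 carries a sulfur atom that bears a methyl group. The reacting ends of the chain are C2 and S4, and the reacting atoms of the alkyne are C6 and C1. As drawn, C2 pairs with the sulfur-bearing carbon C6, and S4 pairs with the hydrogen-bearing carbon C1. N9 forms no new bond and stays between C2 and S4. What is new in the product is a five-membered ring of S4, N9, C2, C6 and C1, closed by C2-C6 and S4-C1. In it, C2 bears the para-chlorophenyl group, C6 the methylsulfanyl group and C1 its hydrogen, and the formal charges of the chain are gone.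

Electronic energies in the gas phase, barriers from the separated molecules; both levels on geometries from B3LYP-D3(BJ)/def2-SVP. This step's barrier is 14.5 kcal/mol at B3LYP/def2-SVP and 5.7 kcal/mol at B3LYP-D3(BJ)/def2-SVP: it moves by -8.8 kcal/mol. For that change the class's median is -8.1 kcal/mol over 298 steps computed alike; eight of ten lie between -10.0 kcal/mol and -6.1 kcal/mol; this step lies inside that span. In eight of ten or more of these steps the class's median, added to the barrier at B3LYP/def2-SVP, gave the barrier at B3LYP-D3(BJ)/def2-SVP to within 2.0 kcal/mol: on a next step of the class computed alike allow for that much. Held against this step: the sum, 6.4 kcal/mol, lies 0.7 kcal/mol from the barrier at B3LYP-D3(BJ)/def2-SVP, 5.7 kcal/mol: inside the allowance.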